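In `[CH2:7]([CH:6]=[C:4]=[NH:5])[NH2:8]` the carbon C7 bears the hydrogen H7 and the amino nitrogen N8, and it is joined through C6 to C4, the middle carbon of a cumulated chain that ends in the imine nitrogen N5. The second molecule, `[H]/[N:1]=[N:3]/N`, has the terminal nitrogen N1 doubly bonded to N3, and N3 carries an amino group. In the product `[H]/[N:5]=[C:4]([N:3](N)[NH2:1])/[CH:6]=[CH:7]\[NH2:8]` both fragments are joined. Read off the drawings, N3-C4 forms, N1-H7 forms and C7-H7 breaks. C6-C7 rises to a double bond, while C4-C6 drops to a single bond and N3-N1 drops to a single bond. The atoms H7, C7, C6, C4, N3 and N1 make up a ring of six at the transition state.

From the structures alone the forecaster reasoned that C4 should be open to attack by a nucleophile. The forecaster thought that the amino group on N3 would push electron density into the nitrogen chain, so that N3 should act as the attacking atom, but this reasoning is mistaken, since such donation enriches the far nitrogen N1 rather than N3. On that mistaken premise the heavy-atom bond was expected to develop ahead of the hydrogen transfer. The forecaster pictured N1 as taking on negative charge, and it reasoned that N1 would then pull H7 off C7. One saddle point was expected, yet the forecaster judged that the motion would divide into a nitrogen-carbon stage and a hydrogen stage. For the height of the climb the forecaster argued that the reactive cumulene carbon and the amino groups should ease an ene-type transfer, while it thought that giving up the cumulene would cost something. The forecaster concluded that the saddle point would be central in geometry.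

Two conventions are needed to follow the path. For the energies, barriers are counted from the complex of the two partners; unless something else is named they are given in electronic energy, in the gas phase, at B3LYP-D3(BJ)/def2-SVP. For the bonds, by bond order is meant the Wiberg bond order in the IAO basis, by charge the IAO charge.

At the reactant end of the stretch the things to look at are the distance of H7 from N1 and that of N3 from C4: 1% into the stretch of the path in which the bonds change, the electronic energy at B3LYP-D3(BJ)/def2-SVP in the gas phase stands at 16.8 kcal/mol above the complex of the two partners; N1-H7 is 1.96 Å long (bond order 0.05), N3-C4 is 2.48 Å long (0.04), C7-H7 is 1.11 Å long (0.87). Where does the top of the profile lie? The calculation answers that the transition state lies at 21% of the stretch of the path in which the bonds change. At that summit the calculation gives a barrier of 38.9 kcal/mol in electronic energy above the complex of the two partners at B3LYP-D3(BJ)/def2-SVP in the gas phase. On the same geometries it gives a barrier of 45.8 kcal/mol in electronic energy above the complex of the two partners at ωB97M-V/def2-TZVP//B3LYP-D3(BJ)/def2-SVP in the gas phase. On the height: the blind forecast of 22.0 kcal/mol for the barrier in electronic energy above the complex of the two partners at B3LYP-D3(BJ)/def2-SVP in the gas phase came out 16.9 kcal/mol too low.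

What is the state of the three bonds at the saddle point? For the hydrogen, at the transition state, C7-H7 and N1-H7 are about equally far along, and along the path C7-H7 and N1-H7 change together. Set against the heavy-atom bond, at the transition state, N1-H7 is further along than N3-C4. On the sequence: the blind forecast that N3-C4 would change before C7-H7 along the path has the results leaning against it: they put C7-H7 ahead at the transition state, though not by enough on every measure for a firm call. On the position of the saddle point: the forecast that the transition state would be central holds: judged by how far the bond changes have come, the transition state is central.

Beyond the summit the place of H7 and the length of the new link between the two fragments are worth a look: 74% into the stretch of the path in which the bonds change, the electronic energy at B3LYP-D3(BJ)/def2-SVP in the gas phase stands at 0.5 kcal/mol above the complex of the two partners; N1-H7 is 1.03 Å long (bond order 0.89), N3-C4 is 1.47 Å long (0.94), C7-H7 is 2.32 Å long (0.02). On the shape of the path: the blind forecast that the path would run in two stages does not hold: the path runs in one stage.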